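Start with what is drawn: `C1C[N+:7]([O-:2])=[CH:6]C1.C1COC(C[C:5]#[CH:1])O1>>C1C[N:7]2[O:2][CH:1]=[C:5](CC3OCCO3)[C@@H:6]2C1`. On the left, the nitrone sits in a five-membered ring. N7 carries O2 and is double-bonded to C6, and C6 holds one hydrogen and a ring methylene. On the right, C1 is the bare end of the alkyne and holds one hydrogen. C5 carries the side chain, a methylene leading to a five-membered ring with two oxygens.

As drawn, from left to right, this step is a 1,3-dipolar cycloaddition of a nitrone to an alkyne.

Two bonds form, C6-C5 and O2-C1, and C6-N7 drops to a single bond. The product holds two five-membered rings that share a nitrogen and a carbon.

How hard should that be? The forecaster reasoned that neither partner would be electronically biased. It thought that frontier orbital matching would give no special help. The forecaster argued that the ring would hold the nitrone in its reactive shape and that this would help entropically and not electronically. It reasoned that the linear alkyne would have to bend on the way up and that this bending would cost energy. As for the overall energy change, the forecaster reasoned that the two new single bonds would outweigh the alkyne pi bond and the weak nitrone pi bond that are lost. It thought that the fused rings and the lost conjugation of the nitrone would temper that gain.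

Now for the calculation. Unless something else is named, an energy here is an electronic energy at ωB97M-V/def2-TZVP on geometries from B3LYP-D3(BJ)/def2-SVP in the gas phase and a barrier is counted from the separated molecules. The saddle point of this step lies at a barrier of 12.3 kcal/mol at ωB97M-V/def2-TZVP//B3LYP-D3(BJ)/def2-SVP in the gas phase, in electronic energy, above the separated molecules. The blind forecast of 17.0 kcal/mol for the barrier in electronic energy above the separated molecules at ωB97M-V/def2-TZVP//B3LYP-D3(BJ)/def2-SVP in the gas phase came out 4.7 kcal/mol too high.

That figure is the bare electronic one, and a chemist planning a reaction will meet others for the same saddle point. Adding zero-point energy gives a barrier of 13.8 kcal/mol at ωB97M-V/def2-TZVP//B3LYP-D3(BJ)/def2-SVP in the gas phase, in electronic energy with zero-point energy, above the separated molecules. Enthalpy gives a barrier of 13.3 kcal/mol at ωB97M-V/def2-TZVP//B3LYP-D3(BJ)/def2-SVP in the gas phase, in enthalpy, above the separated molecules.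

The free energy of activation is the gap in Gibbs free energy between the starting point and the saddle point at a set temperature and pressure. Here the calculation has a barrier of 26.6 kcal/mol at ωB97M-V/def2-TZVP//B3LYP-D3(BJ)/def2-SVP in the gas phase, in free energy (harmonic, 1 atm), above the separated molecules. Treating the low modes differently yields a barrier of 27.5 kcal/mol at ωB97M-V/def2-TZVP//B3LYP-D3(BJ)/def2-SVP in the gas phase, in free energy (low modes after Grimme, 1 atm), above the separated molecules. Another standard state brings a barrier of 24.7 kcal/mol at ωB97M-V/def2-TZVP//B3LYP-D3(BJ)/def2-SVP in the gas phase, in free energy (harmonic, 1 M), above the separated molecules. With both choices applied, the figure is a barrier of 25.6 kcal/mol at ωB97M-V/def2-TZVP//B3LYP-D3(BJ)/def2-SVP in the gas phase, in free energy (low modes after Grimme, 1 M), above the separated molecules.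

So far every count has begun at the separated molecules. The two partners also form a complex at the reactant end of the path, and that minimum is a starting point of its own. From there the step has a barrier of 20.6 kcal/mol at ωB97M-V/def2-TZVP//B3LYP-D3(BJ)/def2-SVP in the gas phase, in electronic energy, above the complex of the two partners. The same start in free energy yields a barrier of 23.9 kcal/mol at ωB97M-V/def2-TZVP//B3LYP-D3(BJ)/def2-SVP in the gas phase, in free energy (harmonic, 1 atm), above the complex of the two partners.

Last comes where the step leads. The path ends with a -40.0 kcal/mol reaction energy at ωB97M-V/def2-TZVP//B3LYP-D3(BJ)/def2-SVP in the gas phase, in electronic energy, between the minima at the two ends of the path. The geometry method gives a -37.7 kcal/mol reaction energy at B3LYP-D3(BJ)/def2-SVP in the gas phase, in electronic energy, between the minima at the two ends of the path. The overall change is a -50.5 kcal/mol reaction energy at ωB97M-V/def2-TZVP//B3LYP-D3(BJ)/def2-SVP in the gas phase, in electronic energy, between the separate, relaxed molecules of the two sides. The blind forecast of -42.0 kcal/mol for the reaction energy in electronic energy between the separate, relaxed molecules of the two sides at ωB97M-V/def2-TZVP//B3LYP-D3(BJ)/def2-SVP in the gas phase came out 8.5 kcal/mol too high.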